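`C[O:9][C@H:3](C)[CH2:5][OH:6]`

Student: What does it do to the barrier of this oxygen swap if the methyl group on C3 is replaced by a hydroxy group?

Tutor: Let us read the drawings before any number. In the methyl member the reaction is `C[O:9][C@H:3](C)[CH2:5][OH:6]>>C[O:9][CH2:5][C@H:3](C)[OH:6]`, and in the hydroxy member it is `C[O:9][C@H:3](O)[CH2:5][OH:6]>>C[O:9][CH2:5][CH:3](O)[OH:6]`. C3 and C5 are neighbours. In the reactant C3 bears the methoxy oxygen O9 and C5 bears the hydroxyl oxygen O6. In the product the two oxygens have changed places: C3-O6 forms, C5-O9 forms, C3-O9 breaks and C5-O6 breaks. The four reacting atoms make a ring of four at the saddle point. The group that varies sits directly on C3, an atom that gives up one bond and receives another.

From the structures one would expect positive character on C3 at the saddle point. The forecaster reasoned that a lone pair on the extra oxygen should feed electron density into C3 and loosen its bond to the methoxy oxygen. The forecaster thought that a methyl group would offer only weak support for such a charge. It reasoned that the products should be alike in stability, so the push from the product side would not separate the members. The hydroxy member was therefore expected to have the lower barrier.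

Now an energy is needed, and its convention comes with it: the level is B3LYP-D3/TZVP in the gas phase and the energies are given in electronic energy, unless something else is named; a barrier is counted from the reactant as the data set optimised it on its own. The energies are the RGD1 data set's own, at B3LYP-D3/TZVP; the set assigned each saddle point to its reaction with a trained classifier and reports no path followed from any of them at a DFT level; bond orders and charges are ours, at B3LYP-D3(BJ)/def2-SVP on the data set's geometries. On the two barriers, the barrier in electronic energy at B3LYP-D3/TZVP in the gas phase (above the reactant as the data set optimised it on its own) of the hydroxy member and that of the methyl member lie 0.1 kcal/mol apart, which counts as about the same. The calculation also says where each step arrives: the reaction energy in electronic energy at B3LYP-D3/TZVP in the gas phase (between the molecules of the two sides, each as the data set optimised it on its own) for the methyl member, -1.3 kcal/mol, is lower than that for the hydroxy member, 0.0 kcal/mol.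

Next, the saddle points themselves. For what follows, the charges are IAO charges and the bond orders are of Wiberg's kind, in the IAO basis, at B3LYP-D3(BJ)/def2-SVP on the data set's geometries. The changed group stands on C3. The bond to ask about is C3-O9, set against its replacement: at the transition state of the methyl member, C3-O9 is further along than C3-O6, and at the transition state of the hydroxy member, C3-O9 is further along than C3-O6. The other breaking bond can be set against the same forming one: C5-O6 is further along than C3-O6 at the transition state of the methyl member, and C5-O6 is further along than C3-O6 at the transition state of the hydroxy member. Within the methyl member the calculation pairs the bonds: C3-O9 and C5-O6 are about equally far along at the transition state of the methyl member, and C5-O9 and C3-O6 are about equally far along at the transition state of the methyl member. On position, the transition state is central in both members. For evenness the calculation gives a synchronicity of 0.83 at the transition state of the methyl member and a synchronicity of 0.78 at the transition state of the hydroxy member.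

Then the charges, beginning at the substituted carbon: the charge on C3 at the transition state of the hydroxy member, 0.30 e, is more positive than that at the transition state of the methyl member, 0.14 e. At the incoming oxygen, the charge on O6 at the transition state of the methyl member, -0.66 e, is more positive than that at the transition state of the hydroxy member, -0.72 e. At the neighbouring carbon, the charge on C5 at the transition state of the hydroxy member, -0.05 e, is more negative than that at the transition state of the methyl member, -0.01 e. For the rest, the two members are about the same in the mean share of their change in bond order that the four forming and breaking bonds have made and the charge on O9, all at the transition state.

On the two barriers side by side: the blind forecast that the hydroxy member would have the lower barrier does not hold: the barrier in electronic energy at B3LYP-D3/TZVP in the gas phase (above the reactant as the data set optimised it on its own) for the methyl member, 78.3 kcal/mol, and that for the hydroxy member, 78.2 kcal/mol, are about the same.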